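`N#CC[C:5]#[N+:3][S-:7].CO[C@H](C)[CH:4]=[O:9]`

Bonds to make and break, by label: C5-C4, S7-O9, C5-N3 and C4-O9, all to be read off `N#CC[C:5]#[N+:3][S-:7].CO[C@H](C)[CH:4]=[O:9]>>CO[C@H](C)[C@H:4]1[C:5](CC#N)=[N:3][S:7][O:9]1`.

The step drawn here, read from left to right, is a 1,3-dipolar cycloaddition of a nitrile sulfide to a carbonyl group. This way round is one of two ways in which these two partners could add; calculation alone does not settle which way such partners take in an experiment.

Left side, two molecules. The nitrile sulfide is an open chain: a cyano group, a methylene carbon, then C5, triple-bonded to N3, and N3 bonded to the terminal S7. Worth writing down: as drawn, N3 carries a formal plus charge and S7 a formal minus charge. The cyano group and its methylene carbon make up the cyanomethyl group on C5. The partner is an aldehyde: C4 carries one hydrogen, is double-bonded to O9, and is attached to a carbon bearing a methoxy group, a methyl group and a hydrogen. That carbon is a drawn stereocentre.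

Right side, one molecule: a five-membered ring, read round as C4, C5, N3, S7, O9. C5-C4 is a new bond, and S7-O9 is a new bond. C5-N3 drops to a double bond, and C4-O9 drops to a single bond. N3 and S7 carry no formal charge in the ring. C4 now has four different neighbours, namely hydrogen, O9, C5 and the methoxy-bearing carbon, and it is drawn as a stereocentre.

All energies are electronic energies in the gas phase; by reaction energy is meant the difference between the separate, relaxed molecules of the two sides; one set of geometries, optimised at B3LYP-D3(BJ)/def2-SVP, serves both levels. From B3LYP/def2-SVP to B3LYP-D3(BJ)/def2-SVP this step's reaction energy goes from -16.8 kcal/mol to -26.7 kcal/mol; that is a shift of -9.9 kcal/mol. Among the 63 steps counted for this class, the median shift is -7.3 kcal/mol and eight of ten fall between -9.4 kcal/mol and -5.6 kcal/mol; this step is not among those counted; it lies under that span. With a further step of this class in hand, take 7.3 kcal/mol off its reaction energy at B3LYP/def2-SVP to estimate the one at B3LYP-D3(BJ)/def2-SVP, allowing 2.1 kcal/mol, that span's farthest reach from its median; that margin is on the change of level alone. Applied to this step, the rule turns -16.8 kcal/mol into -24.1 kcal/mol (less 7.3 kcal/mol); the value computed at B3LYP-D3(BJ)/def2-SVP is -26.7 kcal/mol, 2.6 kcal/mol away, outside the margin. With the geometries unchanged, a better level, ωB97M-V/def2-TZVP, gives this step a reaction energy of -36.7 kcal/mol.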